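The bonds to make and break are marked by their atom labels in `C[CH:4]1[N:2](O)[CH2:6][CH2:3]1>>C/[CH:4]=[N:2]\O.[CH2:6]=[CH2:3]`. In this step, as in every member of its class, a carbon-carbon bond breaks, a carbon-nitrogen bond breaks, a carbon-carbon single bond becomes a double bond and a carbon-nitrogen single bond becomes a double bond; the members are steps that start from one molecule, all from two public data sets and recomputed here. Membership goes by the changing bonds and by which of them share an atom, not by what else the molecule bears; the largest member has 9 non-hydrogen atoms.

The two bonds to break are C4-C3 and C6-N2, and they lie on opposite sides of the reactant `C[CH:4]1[N:2](O)[CH2:6][CH2:3]1`, an azetidine whose four-membered ring is made up of N2, C4, C3 and C6. C4 is the substituted ring carbon: it bears a methyl group and one hydrogen, and it is bonded to N2 and C3. N2 is the ring nitrogen and carries a hydroxyl group. C3 and C6 are plain methylene carbons, each with two hydrogens, and they are bonded to each other. C4-N2 rises to a double bond in the oxime `C/[CH:4]=[N:2]\O`, where C4 now bears the methyl group, the hydrogen and N2, and N2 now bears C4 and the hydroxyl group. C6-C3 rises to a double bond in ethene `[CH2:6]=[CH2:3]`. The step joins no atoms that were apart in the reactant, and the one ring gives two separate molecules. At the saddle point C4, C3, C6 and N2 are the reacting atoms, in a ring of four.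

The two barriers are taken from the minimum at the reactant end of the path; one level serves throughout, B3LYP-D3(BJ)/def2-SVP in the gas phase, for geometries and harmonic frequencies too; in this class one molecule passes through the saddle point. To the electronic barrier is added the change in zero-point energy, the energy that a molecule's vibrations keep even at absolute zero. This step's barrier: 78.7 kcal/mol in electronic energy, 74.6 kcal/mol with zero-point energy; the correction is -4.1 kcal/mol. In the 77 steps counted for this class the median correction is -3.1 kcal/mol, four in five from -3.9 kcal/mol to -1.9 kcal/mol; this step's correction lies under that range. To estimate a further step of this class, take 3.1 kcal/mol off its electronic barrier and expect to be within 1.2 kcal/mol, as for at least four in five counted steps. 78.7 kcal/mol less 3.1 kcal/mol leaves 75.6 kcal/mol; computed: 74.6 kcal/mol; the gap, 1.0 kcal/mol, lies inside the margin; the margin is the longer of that range's two sides from the median, so a step beyond the end nearer the median can still lie inside it.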